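At the reactant end of the path, every bond stands as drawn on the left of this scheme: `COC(=O)[C:7](C(C)=O)=[N+:5]=[N-:3].C/[CH:8]=[CH:4]\CC#N>>COC(=O)[C@@:7]1(C(C)=O)[N:5]=[N:3][C@H:4](CC#N)[C@@H:8]1C`. The step drawn here, read from left to right, is a 1,3-dipolar cycloaddition of a diazo compound to an alkene. On the left, C7 bears the ester group and the acetyl group and is joined by a double bond to N5, which carries the formal positive charge; N5 is joined in turn to N3, which carries the formal negative charge. The other molecule has a double bond between C8 and C4: C8 bears a methyl group, and C4 bears a methylene group that leads on to the cyano group. On the right, both formal charges are gone. C7 is joined to C8 and N3 is joined to C4, and these are the two new bonds. The product as drawn holds a five-membered ring. That ring runs through C7, N5, N3, C4 and C8. C7-N5 drops to a single bond, and C8-C4 drops to a single bond. N5-N3 is drawn double on the right. The ester, acetyl, methyl and cyano groups stand on the same atoms on both sides of the scheme. C7, C4 and C8 are stereocentres in the product as drawn.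

Numbers along the path need two conventions. Charges are IAO charges and bond orders are Wiberg bond orders in the IAO basis. Unless something else is named, an energy here is an electronic energy at B3LYP-D3(BJ)/def2-SVP in the gas phase and a barrier is counted from the complex of the two partners. The atoms to look at on the climb are C7 and C8, and N3 and C4, the pairs that must bond. 25% into the stretch of the path in which the bonds change, the electronic energy at B3LYP-D3(BJ)/def2-SVP in the gas phase stands at 21.6 kcal/mol above the complex of the two partners; C7-C8 is 2.47 Å long (bond order 0.15), N3-C4 is 2.23 Å long (0.20).

How high is the barrier between the complex and the ring? The transition state carries a 25.7 kcal/mol barrier in electronic energy above the complex of the two partners at B3LYP-D3(BJ)/def2-SVP in the gas phase. Beside it stands a 29.0 kcal/mol barrier in electronic energy above the complex of the two partners at ωB97M-V/def2-TZVP//B3LYP-D3(BJ)/def2-SVP in the gas phase. Where does the transition state lie? The transition state comes at 46% of the stretch of the path in which the bonds change. Judged by how far the bond changes have come at the transition state, 41% on average (under 40% early, over 60% late), the transition state is central; the per cent of the stretch says where it lies on the way, which is another measure. Seen along the whole stretch, along the path the bonds change in one stage.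

Beyond the saddle point, C7-C8 and N3-C4 are again the bonds to look at. 77% into the stretch of the path in which the bonds change, the electronic energy at B3LYP-D3(BJ)/def2-SVP in the gas phase stands at 13.5 kcal/mol above the complex of the two partners; C7-C8 is 1.93 Å long (bond order 0.72), N3-C4 is 1.74 Å long (0.80). From the point at 77% of that stretch the energy has 23.6 kcal/mol yet to fall to the minimum at the product end of the path. The calculation finds a reaction energy of -10.1 kcal/mol in electronic energy between the minima at the two ends of the path at B3LYP-D3(BJ)/def2-SVP in the gas phase.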